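`CC(=O)O/[CH:4]=[CH:8]/[CH:5]=[CH:6]/C.C/[CH:7]=[CH:1]\C=O`

The ring in which the bonds change has six atoms: C4, C8, C5 and C6 of the diene chain, and C7 and C1 of the partner that carries the formyl group. The step as drawn is `CC(=O)O/[CH:4]=[CH:8]/[CH:5]=[CH:6]/C.C/[CH:7]=[CH:1]\C=O>>CC(=O)O[C@H:4]1[CH:8]=[CH:5][C@@H:6](C)[C@@H:7](C)[C@H:1]1C=O`. As drawn, from left to right, this step is a Diels-Alder reaction. The acetoxy group stands on C4, a methyl group on C6, a second methyl group on C7 and the formyl group on C1. The new bonds C6-C7 and C4-C1 close the ring; C5-C8 gains double-bond character, while C6-C5, C8-C4 and C7-C1 each drop to a single bond. The transition state is endo, with formyl as the reference group, and s-cis.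

How high is the saddle point that joins these structures? In which kind of energy is that height stated, and from which starting point is it counted? For the numbers that open the account, here the level is ωB97M-V/def2-TZVP//B3LYP-D3(BJ)/def2-SVP in the gas phase, energies are told in electronic energy and a barrier is measured from the separated molecules, save where something else is named. The calculation gives the step a 17.0 kcal/mol barrier at ωB97M-V/def2-TZVP//B3LYP-D3(BJ)/def2-SVP in the gas phase, in electronic energy, above the separated molecules.

Zero-point energy is the vibrational energy that every molecule retains in its lowest vibrational level. With this term included, the step carries a 19.1 kcal/mol barrier at ωB97M-V/def2-TZVP//B3LYP-D3(BJ)/def2-SVP in the gas phase, in electronic energy with zero-point energy, above the separated molecules. Enthalpy comes next, with an 18.0 kcal/mol barrier at ωB97M-V/def2-TZVP//B3LYP-D3(BJ)/def2-SVP in the gas phase, in enthalpy, above the separated molecules. Free energy brings a 33.5 kcal/mol barrier at ωB97M-V/def2-TZVP//B3LYP-D3(BJ)/def2-SVP in the gas phase, in free energy (harmonic, 1 atm), above the separated molecules. The treatment of the low modes is the next choice, and it yields a 33.8 kcal/mol barrier at ωB97M-V/def2-TZVP//B3LYP-D3(BJ)/def2-SVP in the gas phase, in free energy (low modes after Grimme, 1 atm), above the separated molecules. The standard state comes last: the harmonic treatment arrives at a 31.6 kcal/mol barrier at ωB97M-V/def2-TZVP//B3LYP-D3(BJ)/def2-SVP in the gas phase, in free energy (harmonic, 1 M), above the separated molecules, and the treatment of the low modes at a 32.0 kcal/mol barrier at ωB97M-V/def2-TZVP//B3LYP-D3(BJ)/def2-SVP in the gas phase, in free energy (low modes after Grimme, 1 M), above the separated molecules.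

From where is the barrier counted? Two partners offer two starting points: the separated molecules and the complex that they form. Counted from the complex of the two partners the barrier in electronic energy at B3LYP-D3(BJ)/def2-SVP in the gas phase is 3.9 kcal/mol higher than counted from the separated molecules. Keep basis-set superposition in mind: with a double-zeta basis, partners that sit close use each other's basis functions, so the complex and the saddle point both come out a few kcal/mol too low relative to the separated molecules. Now the barrier from the complex itself. For the climb from this starting point, the calculation reports a 19.8 kcal/mol barrier at ωB97M-V/def2-TZVP//B3LYP-D3(BJ)/def2-SVP in the gas phase, in electronic energy, above the complex of the two partners. The same starting point carries a 23.8 kcal/mol barrier at ωB97M-V/def2-TZVP//B3LYP-D3(BJ)/def2-SVP in the gas phase, in free energy (low modes after Grimme, 1 M), above the complex of the two partners.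

Where does the step lead? The path has a reaction energy of -25.1 kcal/mol at B3LYP-D3(BJ)/def2-SVP in the gas phase, in electronic energy, between the minima at the two ends of the path. The step has a reaction energy of -31.4 kcal/mol at ωB97M-V/def2-TZVP//B3LYP-D3(BJ)/def2-SVP in the gas phase, in electronic energy, between the minima at the two ends of the path.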